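`CC[C@@H:8](C)[c:2]1[n:9][o:6][c:7](=O)[o:1]1>>CC[C@@H:8](C)[N:9]=[C:2]=[O:1].O=[C:7]=[O:6]`

`C[C@@H:8](C(=O)C(F)(F)F)[c:2]1[n:9][o:6][c:7](=O)[o:1]1>>C[C@@H:8](C(=O)C(F)(F)F)[N:9]=[C:2]=[O:1].O=[C:7]=[O:6]`

The two reactions shown share their class: either one, taken from left to right as drawn, is a loss of carbon dioxide from a dioxazolone to an isocyanate (the Lossen type).

Both members have the same five-membered ring on the left-hand side, made up of C2, N9, O6, C7 and O1, with a carbonyl oxygen outside the ring on C7 and a bond from C2 to the stereocentre C8. Each left-hand side is one molecule, and each right-hand side is two: an isocyanate, in which C8 is bonded to N9 of the chain N9, C2, O1, and carbon dioxide, which consists of C7, O6 and the carbonyl oxygen of C7. What is said of the bonds applies to both members. C8-N9 forms. C8-C2, N9-O6 and C7-O1 break, and the ring is gone on the right-hand side. C2-O1 rises to a double bond, and so does O6-C7. The one group that is changed stands on C8: an ethyl group in the ethyl member, and a trifluoroacetyl group, attached through its carbonyl carbon, in the trifluoroacetyl member. On the left-hand side this group sits on C8, an atom whose bonds change, next to C2. On the right-hand side it sits on the same atom, next to N9.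

Lower means further towards the negative; at 1.0 kcal/mol or less apart, two reaction energies are too close to call; only the medium changes; the reaction energies stay electronic and at B3LYP-D3(BJ)/def2-SVP; for both members the reaction energy is taken between the separate, relaxed molecules of the two sides, right-hand side less left-hand side; the structures of reactants and products were optimised once, in the gas phase, and both media use them.

In the gas phase, -40.4 kcal/mol is computed as the reaction energy of the ethyl member, -42.6 kcal/mol as that of the trifluoroacetyl member; the difference comes to 2.2 kcal/mol, and the lower value belongs to the trifluoroacetyl member.

In a conductor-like polarizable continuum model of acetonitrile the ethyl member shows a reaction energy of -39.2 kcal/mol, the trifluoroacetyl member one of -41.8 kcal/mol: a difference of 2.6 kcal/mol, and the trifluoroacetyl member lies lower.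

Run the trifluoroacetyl member's reaction forwards and the ethyl member's backwards, on paper: the energy of that exchange is the trifluoroacetyl member's reaction energy less the ethyl member's.

Between the gas phase and the conductor-like model of acetonitrile the shifts in reaction energy are +1.2 kcal/mol for the ethyl member, +0.8 kcal/mol for the trifluoroacetyl member; the difference was -2.2 kcal/mol and becomes -2.6 kcal/mol: a change of 0.4 kcal/mol.

For 269 pairs from 190 reactions of the class, one reaction energy shifts by 1.1 kcal/mol and a pair's difference by 0.2 kcal/mol (median sizes); in eight pairs out of ten the difference changes by 0.5 kcal/mol at most; a lower member can be named in the gas phase in 104 pairs: in the conductor-like model of acetonitrile the same member is lower in 96, the other in none, and the call is too close in 8; that count includes this pair.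

In the case of one more pair from this class, take the difference in the conductor-like model of acetonitrile to be its value in the gas phase: within 0.5 kcal/mol of that value eight times out of ten; the lower member stays the lower in 96 of 104 pairs that can be ranked; one reaction energy alone shifts by 1.1 kcal/mol in the median, at least double the 0.2 kcal/mol of a difference; the counts compare one setting with the other and give no verdict on the continuum model.

The rule, applied to this pair, misses by 0.4 kcal/mol, within the 0.5 kcal/mol allowed; the ranking is the same both times: the trifluoroacetyl member lies lower in the gas phase and in the conductor-like model of acetonitrile.

How often such an estimate holds was counted on some computed cases of the class; for further cases it may hold less often.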